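`OC(C(C)(C)Cc1n(c2c[c:11]([F:4])[c:10]([cH:8]c2c1C)-[c:1]1[c:6]([C:9]([CH3:2])=O)[cH:12]cc[cH:3]1)Cc1ccc(Cl)cc1)=O`

A: Start with the atoms flanking C1-C10, the bond joining the benzene ring of an indole to a phenyl ring: `OC(C(C)(C)Cc1n(c2c[c:11]([F:4])[c:10]([cH:8]c2c1C)-[c:1]1[c:6]([C:9]([CH3:2])=O)[cH:12]cc[cH:3]1)Cc1ccc(Cl)cc1)=O`

B: Which groups sit on those flanking atoms?

A: Around C1-C10, C11 bears a fluorine, C8 bears a hydrogen, C6 bears an acyl carbon and C3 bears a hydrogen

B: And the rest of the molecule?

A: The acyl carbon C9 belongs to an acetyl group. The indole nitrogen carries a chlorobenzyl group, and the neighbouring ring carbon carries a chain ending in a carboxylic acid. These sit away from the moving bond.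

B: What kind of motion do we have?

A: What happens here is a biaryl-type turn through the plane.

B: Which atoms meet as the rings pass?

A: In the flat form C6 lines up with C8, and C3 with C11.

B: Where do the shapes come from?

A: Behind the energies and geometries stands a neural network potential named OrbMol v2.

B: How far does the bond turn?

A: The twist about C1-C10 moves from about 50° in the form it leaves to 7° in the transition structure and to about 70° in the form it reaches.

B: What stands behind those geometries?

A: The potential imitates ωB97M-V with def2-TZVPD.

B: How tight are the contacts on each side?

A: Where C6 passes C8, the nearest approach is C9···H8 at 2.09 Å. Where C3 passes C11, the nearest approach is H3···F4 at 1.98 Å.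

B: And the opposite passage?

A: The passage with C6 facing C11 was not computed.

B: Does the acetyl group stay still?

A: A turn about C9-C6 comes with the motion.

B: How large is the barrier?

A: Counting starts at the starting form, in gas-phase electronic energy. The motion needs an 11.2 kcal/mol barrier. A single initial conformer underlies the barrier.

B: Where does the end form lie?

A: The end lies 2.2 kcal/mol above the start.

B: And the return trip?

A: From the end form, the molecule faces a barrier of 9.0 kcal/mol for the way back.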